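Start with what you can read off the drawing. Here is one reaction: `C/[CH:6]=[CH:3]/[CH:9]=[CH2:4].Clc1ccccc1[CH:2]=[O:1]>>C[C@@H:6]1[CH:3]=[CH:9][CH2:4][O:1][C@@H:2]1c1ccccc1Cl`. And here is its partner: `C/[CH:6]=[CH:3]/[CH:9]=[CH2:4].N#Cc1cccc([CH:2]=[O:1])c1>>C[C@@H:6]1[CH:3]=[CH:9][CH2:4][O:1][C@@H:2]1c1cccc(C#N)c1`. What sits on the reacting atoms? C2 is the carbonyl carbon and O1 its oxygen; C6 carries the methyl group of the diene, and C4 is its methylene end. Two bonds form, C6-C2 and C4-O1, and a ring of six atoms closes. Where is the change? It sits on C2, an atom that gains a bond: one member has a 2-chlorophenyl group there, the other a 3-cyanophenyl group. In the 2-chlorophenyl group the chlorine stands on the ring carbon next to the one bonded to C2. In the 3-cyanophenyl group the cyano group stands at the meta position.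

What should that change do? The forecaster reasoned that the barrier would hang on how low the empty orbital of the carbonyl would sit. It reasoned that the cyano group would pull strongly through the ring and make C2 more electrophilic. The forecaster expected the chlorine to pull as well. It thought that the chlorine would give part of that pull back and would carry a penalty from its place near C2 at the endo transition state. The forecaster concluded that the 3-cyanophenyl member should have the lower barrier, and it guessed a figure for the gap.

The level is ωB97M-V/def2-TZVP//B3LYP-D3(BJ)/def2-SVP in the gas phase, the energies are given in electronic energy and a barrier is counted from the separated molecules, unless something else is named. The blind forecast that the 3-cyanophenyl member would have the lower barrier holds: the barrier in electronic energy above the separated molecules at ωB97M-V/def2-TZVP//B3LYP-D3(BJ)/def2-SVP in the gas phase for the 3-cyanophenyl member, 24.1 kcal/mol, is lower than that for the 2-chlorophenyl member, 25.2 kcal/mol. On the size of the gap, the blind forecast of 2.2 kcal/mol for the gap by which the 3-cyanophenyl member would lie below the other, both barriers taken in electronic energy above the separated molecules at ωB97M-V/def2-TZVP//B3LYP-D3(BJ)/def2-SVP in the gas phase, came out 1.1 kcal/mol too large, which counts as a hit. Carry this one line with you to the saddle points: the barrier in electronic energy above the separated molecules at ωB97M-V/def2-TZVP//B3LYP-D3(BJ)/def2-SVP in the gas phase of the 3-cyanophenyl member lies 1.1 kcal/mol below that of the 2-chlorophenyl member.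

Now look at the two transition states. The changed group stands on C2. The bond to ask about next is C6-C2, the one that closes on that carbon. C6-C2 at the transition state of the 3-cyanophenyl member, 2.12 Å, is shorter than that bond at the transition state of the 2-chlorophenyl member, 2.17 Å. What about the other bond and the reacting atoms? You need the terms here: the bond orders are of Wiberg's kind, in the IAO basis and the charges are IAO charges, at B3LYP-D3(BJ)/def2-SVP. The two members are about the same in the C4-O1 distance, the charge on C6, the charge on C4, the charge on C2 and the charge on O1, all at the transition state.

How evenly do the two new bonds come along in each member? At the transition state of the 2-chlorophenyl member, C4-O1 and C6-C2 are about equally far along, and at the transition state of the 3-cyanophenyl member, C4-O1 and C6-C2 are about equally far along. Where on the path does the saddle point stand? The transition state is central in both members. And where does the step end? The reaction energy in electronic energy between the separate, relaxed molecules of the two sides at ωB97M-V/def2-TZVP//B3LYP-D3(BJ)/def2-SVP in the gas phase for the 2-chlorophenyl member, -25.3 kcal/mol, and that for the 3-cyanophenyl member, -24.4 kcal/mol, are about the same. Finally, look at the two barriers once more: the barrier in electronic energy above the separated molecules at B3LYP-D3(BJ)/def2-SVP in the gas phase for the 2-chlorophenyl member, 19.3 kcal/mol, and that for the 3-cyanophenyl member, 18.7 kcal/mol, are about the same.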